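What did the forecaster have to go on? The structures alone: `C[C:5]#[N+:7][CH2-:4].FC(F)(F)[C:8]1=[CH:1]CCCC1>>C[C:5]1=[N:7][CH2:4][C@H:1]2CCCC[C@@:8]12C(F)(F)F`. At first sight the forecaster judged that this step should release a great deal of energy and that its transition state should be early. As drawn, from left to right, this step is a 1,3-dipolar cycloaddition of a nitrile ylide to an alkene. Partner A is `[CH2-:4][N+:7]#[C:5]C`, which bears C4, C5 and N7, and partner B is `FC(F)(F)[C:8]1=[CH:1]CCCC1`, which bears C1 and C8.

What can be read off the drawing? C4 is a methylene end joined to N7, N7 is joined to C5, and C5 bears a methyl group. C8 bears the trifluoromethyl group, and a double bond joins it to C1 inside a six-membered ring. The new bonds are C5-C8 and C4-C1, and C8-C1 drops to a single bond while C5-N7 drops from a triple to a double bond.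

What should fix the two distances at the transition state? The forecaster reasoned that C4 should be the most nucleophilic site of the dipole (probably a mistake, since in a simple nitrile ylide that site is usually the nitrile carbon, here C5) and that the trifluoromethyl group should make C1 the electrophilic site of the alkene. It concluded that C4-C1 should be the short contact at the transition state. It expected C5-C8 to stay long because C5, on that probably mistaken premise, should be the less nucleophilic end and C8 should be shielded and poor in electrons. The forecaster argued that this long C5-C8 contact should also mark the transition state as early.

And how high should the barrier be? The forecaster reasoned that a dipole high in energy should react readily and that the trifluoromethyl group should help. It thought that the trisubstituted alkene and the new quaternary centre at C8 should add cost, and that these effects should settle the barrier above the prereactive complex.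

Is there a single saddle point to ask about? The optimised structure has a single imaginary frequency of 334i cm-1, and the path has a single stage.

What, then, is the distance for each new bond? The calculation places a C5-C8 distance of 2.39 Å at the transition state. The forecast of 2.65 Å for C5-C8 was 0.26 Å too long. For the other contact the computed geometry has a C4-C1 distance of 2.48 Å. The forecast of 2.15 Å for C4-C1 was 0.33 Å too short.

Bond orders come next, and they need a definition: the charges are IAO charges and the bond orders are of Wiberg's kind, in the IAO basis, at B3LYP-D3(BJ)/def2-SVP. The saddle point carries a C5-C8 bond order of 0.22 at the transition state, beside a C4-C1 bond order of 0.26. With them stand a C8-C1 bond order of 1.59 and a C4-N7 bond order of 1.43. How far has the change gone? The two forming bonds have made 25% of their change in bond order on average, with a synchronicity of 0.95 at the transition state. As to the place of the saddle point on the path, the blind forecast that the transition state would be early holds: the transition state is early.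

Energies need their terms as well: unless something else is named, an energy here is an electronic energy with zero-point energy at ωB97M-V/def2-TZVP on geometries from B3LYP-D3(BJ)/def2-SVP in the gas phase and a barrier is counted from the complex of the two partners. Which pair of frontier orbitals stands closer? The gap from the HOMO of partner A to the LUMO of partner B at B3LYP-D3(BJ)/def2-SVP, 5.0 eV, is smaller than the gap from the HOMO of partner B to the LUMO of partner A at B3LYP-D3(BJ)/def2-SVP, 7.2 eV.

What does it cost to bring the partners into shape? The electronic distortion energy of partner A at B3LYP-D3(BJ)/def2-SVP in the gas phase, 11.7 kcal/mol, is larger than that of partner B, 7.6 kcal/mol. Against that stands an electronic interaction energy of -17.0 kcal/mol between the two distorted partners at the transition state at B3LYP-D3(BJ)/def2-SVP in the gas phase.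

The step as a whole comes to a reaction energy of -65.0 kcal/mol in electronic energy with zero-point energy between the minima at the two ends of the path at ωB97M-V/def2-TZVP//B3LYP-D3(BJ)/def2-SVP in the gas phase.

That leaves the height of the pass. The computed answer is an 11.6 kcal/mol barrier in electronic energy with zero-point energy above the complex of the two partners at ωB97M-V/def2-TZVP//B3LYP-D3(BJ)/def2-SVP in the gas phase. The blind forecast of 10.0 kcal/mol for the barrier in electronic energy with zero-point energy above the complex of the two partners at ωB97M-V/def2-TZVP//B3LYP-D3(BJ)/def2-SVP in the gas phase was 1.6 kcal/mol too low, which counts as a hit.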